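I start with the drawing: `CC(C)(C)O[C@@H:3]1[C:1](=O)[CH:4]=[C:7]1C(F)(F)F>>CC(C)(C)O/[CH:3]=[C:7](\C(F)(F)F)[CH:4]=[C:1]=O`

On the left I see a four-membered ring of C1, C3, C4 and C7. C1 carries the carbonyl oxygen. C3 sits next to it and carries the tert-butoxy group and one hydrogen. C7 carries the trifluoromethyl group. C4 carries one hydrogen and is drawn with a double bond to C7. On the right the ring is gone, and the same two groups stay on C3 and C7.

Now the bonds. C1-C3 breaks. C1-C4 rises to a double bond. C7-C3 rises to a double bond. C4-C7 drops to a single bond. That settles the connectivity.

As drawn, from left to right, this step is an electrocyclic ring opening of a cyclobutenone to a vinylketene.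

Two questions stay open. How high is the barrier? And what number does each level assign to it? The saddle point and the minima on both sides were optimised at B3LYP-D3(BJ)/def2-SVP, in gas phase. Every other level I use is a single point on those structures.

What follows is electronic energy at B3LYP-D3(BJ)/def2-SVP in the gas phase wherever nothing else is named, with each barrier counted from the reactant at its lowest located minimum. The calculation finds a barrier of 19.4 kcal/mol in electronic energy above the reactant at its lowest located minimum at B3LYP-D3(BJ)/def2-SVP in the gas phase. For the step as a whole I note a -8.8 kcal/mol reaction energy in electronic energy between the separate, relaxed molecules of the two sides at B3LYP-D3(BJ)/def2-SVP in the gas phase.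

I keep the structures and the functional and swap the basis set. The first alternative yields a barrier of 19.8 kcal/mol in electronic energy above the reactant at its lowest located minimum at B3LYP-D3(BJ)/6-31G(d)//B3LYP-D3(BJ)/def2-SVP in the gas phase. Its counterpart for the whole step is a -7.2 kcal/mol reaction energy in electronic energy between the separate, relaxed molecules of the two sides at B3LYP-D3(BJ)/6-31G(d)//B3LYP-D3(BJ)/def2-SVP in the gas phase. Set against B3LYP-D3(BJ)/def2-SVP, B3LYP-D3(BJ)/6-31G(d)//B3LYP-D3(BJ)/def2-SVP moves the barrier, counted from the reactant at its lowest located minimum, by 0.4 kcal/mol, which counts as about the same, both in electronic energy in the gas phase.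

On to the next basis set. Here I get a barrier of 18.5 kcal/mol in electronic energy above the reactant at its lowest located minimum at B3LYP-D3(BJ)/def2-TZVP//B3LYP-D3(BJ)/def2-SVP in the gas phase. For the whole step I write a -9.3 kcal/mol reaction energy in electronic energy between the separate, relaxed molecules of the two sides at B3LYP-D3(BJ)/def2-TZVP//B3LYP-D3(BJ)/def2-SVP in the gas phase. Set against B3LYP-D3(BJ)/def2-SVP, B3LYP-D3(BJ)/def2-TZVP//B3LYP-D3(BJ)/def2-SVP moves the barrier, counted from the reactant at its lowest located minimum, by 0.9 kcal/mol, which counts as about the same, both in electronic energy in the gas phase.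

What comes out with another functional on that same basis set? I read a barrier of 22.5 kcal/mol in electronic energy above the reactant at its lowest located minimum at M06-2X/def2-TZVP//B3LYP-D3(BJ)/def2-SVP in the gas phase. The two sides are related by a -7.7 kcal/mol reaction energy in electronic energy between the separate, relaxed molecules of the two sides at M06-2X/def2-TZVP//B3LYP-D3(BJ)/def2-SVP in the gas phase. Set against B3LYP-D3(BJ)/def2-SVP, M06-2X/def2-TZVP//B3LYP-D3(BJ)/def2-SVP raises the barrier, counted from the reactant at its lowest located minimum, by 3.1 kcal/mol, both in electronic energy in the gas phase.

One level remains, with its own functional and its own basis set. It assigns a barrier of 23.7 kcal/mol in electronic energy above the reactant at its lowest located minimum at ωB97X-D/6-311+G(d,p)//B3LYP-D3(BJ)/def2-SVP in the gas phase. For the whole step it yields a -3.0 kcal/mol reaction energy in electronic energy between the separate, relaxed molecules of the two sides at ωB97X-D/6-311+G(d,p)//B3LYP-D3(BJ)/def2-SVP in the gas phase. Set against B3LYP-D3(BJ)/def2-SVP, ωB97X-D/6-311+G(d,p)//B3LYP-D3(BJ)/def2-SVP raises the barrier, counted from the reactant at its lowest located minimum, by 4.3 kcal/mol, both in electronic energy in the gas phase.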